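The forecaster saw the drawn structures, the bonds that change and the method to be used, and it saw no number of the calculation. Partner A is `C/[N+:4]([O-:5])=[N:7]/C(F)(F)F`, which bears N4, O5 and N7, and partner B is `[CH:1]#[C:9]C(C)=O`, which bears C1 and C9. In partner A, N4 carries a methyl group and the formal positive charge, O5 carries the formal negative charge, and N7 carries a trifluoromethyl group. N4 is double bonded to N7. In partner B, C9 carries an acetyl group and is triple bonded to the terminal carbon C1. The new bonds are N7-C9 and O5-C1, N7-N4 drops to a single bond, C9-C1 drops to a double bond, and the product holds a five-membered ring. What the drawings cannot show is how near the atoms stand at the saddle point, how the bonding stands there, or how high the barrier is.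

The forecaster reasoned that O5 would be the nucleophilic end because of its formal negative charge. It reasoned that the acetyl group on C9 would polarize the alkyne and make C1 the electrophilic carbon. The forecaster expected the trifluoromethyl group to weaken N7 as a nucleophile toward C9 and to delay the N7-C9 bond. It expected O5-C1 to be a close contact at the saddle point and N7-C9 to be stretched well beyond it. The forecaster pictured one bond developed and the other still long, with a saddle point midway along the path. For the energy, the forecaster judged the nitrogen-nitrogen-oxygen unit a reluctant dipole with little conjugation to help the cyclic transition state. It expected the trifluoromethyl group to lower the donor ability of that unit and the ynone to compensate in part as a good acceptor. The forecaster inferred a figure for the barrier from that balance.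

What has to be known first? The distances, since everything else is read against them. For the oxygen-carbon contact, the optimised structure has an O5-C1 distance of 1.91 Å at the transition state. The forecast of 2.02 Å for O5-C1 was 0.11 Å too long, which counts as a hit. And the nitrogen-carbon contact? In the calculation it stands at an N7-C9 distance of 2.19 Å. The forecast of 2.40 Å for N7-C9 was 0.21 Å too long. What do these two contacts have to reach? The path ends with an N7-C9 distance of 1.45 Å at the product end of the path and an O5-C1 distance of 1.34 Å.

A distance alone does not say how much bonding exists, so a second measure is needed. The bond orders are of Wiberg's kind, in the IAO basis and the charges are IAO charges, at B3LYP-D3(BJ)/def2-SVP. The new bonds stand at a bond order of 0.43 for O5-C1 at the transition state and a bond order of 0.31 for N7-C9. The bonds inherited from the partners stand at a bond order of 1.35 for N7-N4, a bond order of 1.25 for N4-O5 and a bond order of 2.38 for C9-C1. How far along the way does that place each new bond? O5-C1 has covered 38% of the way to its product bond order, and N7-C9 has covered 32% of the way to its product bond order. The two forming bonds have made 35% of their change in bond order on average. The blind forecast that the transition state would be central does not hold: the saddle point is early.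

Has charge passed between the molecules at that point? The saddle point has a net charge of -0.02 e on partner A at the transition state and a net charge of 0.02 e on partner B at the transition state.

The remaining question is the cost. Unless something else is named, an energy here is an electronic energy at PBE0-D3(BJ)/def2-TZVP on geometries from B3LYP-D3(BJ)/def2-SVP in the gas phase, and a barrier is counted from the complex of the two partners. What is the energy balance of the whole step? The calculation gives a reaction energy in electronic energy between the minima at the two ends of the path at PBE0-D3(BJ)/def2-TZVP//B3LYP-D3(BJ)/def2-SVP in the gas phase that comes to -39.2 kcal/mol. And what does it take to bring the partners into their saddle-point shapes? The 23.3 kcal/mol of electronic energy to distort partner A, the 10.6 kcal/mol of electronic energy to distort partner B and the electronic interaction energy of -18.5 kcal/mol between them add up to the barrier of 15.4 kcal/mol in electronic energy above the separated molecules at B3LYP-D3(BJ)/def2-SVP in the gas phase. One question is left: how high does the saddle point stand above the complex? The computed answer is a barrier of 25.3 kcal/mol in electronic energy above the complex of the two partners at PBE0-D3(BJ)/def2-TZVP//B3LYP-D3(BJ)/def2-SVP in the gas phase. The blind forecast of 24.0 kcal/mol for the barrier in electronic energy above the complex of the two partners at PBE0-D3(BJ)/def2-TZVP//B3LYP-D3(BJ)/def2-SVP in the gas phase was 1.3 kcal/mol too low, which counts as a hit.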